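`C[n:3]1[n:5][n:8][c:7](-c2ccc(-c3ccc(Br)cc3)cc2)[n:1]1`

A: Two bonds have to break, C7-N8 and N3-N5, and no new pair of atoms gets joined. Here is the step as drawn: `C[n:3]1[n:5][n:8][c:7](-c2ccc(-c3ccc(Br)cc3)cc2)[n:1]1>>C[N-:3][N+:1]#[C:7]c1ccc(-c2ccc(Br)cc2)cc1.[N:5]#[N:8]`.

B: Read me the ring on the left, atom by atom.

A: It has five members: N3, N5, N8, C7 and N1, closed by the link from N1 back to N3. N3 carries the methyl group. C7 carries the biaryl group, whose outer ring bears the bromine. N8 is bonded to N5 and C7, and N5 is bonded to N3 and N8.

B: Now cut C7-N8 and N3-N5 and name the two fragments.

A: N5 and N8 leave as a pair, `N#N`. N3, N1 and C7 remain as a chain with N1 in the middle, `C[N-:3][N+:1]#[C:7]c1ccc(-c2ccc(Br)cc2)cc1`. The methyl group stays on N3 and the biaryl group stays on C7.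

B: Give me the formal charges on the right.

A: N3 carries a formal negative charge and N1 a formal positive charge. C7-N1 is drawn as a triple bond on the right, and so is N5-N8. The step drawn here, read from left to right, is a loss of dinitrogen from a 2,5-disubstituted tetrazole to a nitrile imine.

B: Then give me the conventions for the numbers.

A: The charges are IAO charges and the bond orders are of Wiberg's kind, in the IAO basis. Energies are given in electronic energy at B3LYP-D3(BJ)/def2-SVP in the gas phase, unless something else is named, and a barrier is counted from the minimum at the reactant end of the path.

B: Begin with C7-N8 and N3-N5. What lengths and bond orders do they show at the start of the stretch where they change?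

A: 2% into the stretch of the path in which the bonds change, the electronic energy at B3LYP-D3(BJ)/def2-SVP in the gas phase stands at 9.0 kcal/mol above the minimum at the reactant end of the path; C7-N8 is 1.38 Å long (bond order 1.27), N3-N5 is 1.43 Å long (1.18).

B: Now the top of the climb. Where does the transition state lie?

A: The transition state comes at 56% of the stretch of the path in which the bonds change. Judged by how far the bond changes have come, the transition state is late. The path has a single stage.

B: How high does it stand?

A: The step has a barrier in electronic energy above the minimum at the reactant end of the path at B3LYP-D3(BJ)/def2-SVP in the gas phase that comes to 44.1 kcal/mol. Right beside it stands a barrier in electronic energy above the minimum at the reactant end of the path at ωB97M-V/def2-TZVP//B3LYP-D3(BJ)/def2-SVP in the gas phase that comes to 52.0 kcal/mol.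

B: Back to C7-N8 and N3-N5. What do those two bonds look like at that point?

A: 56% into the stretch of the path in which the bonds change, the electronic energy at B3LYP-D3(BJ)/def2-SVP in the gas phase stands at 44.1 kcal/mol above the minimum at the reactant end of the path; C7-N8 is 1.83 Å long (bond order 0.50), N3-N5 is 2.15 Å long (0.33). The point at 56% of that stretch is not the path's end: its energy stands 18.7 kcal/mol above the minimum at the product end of the path. The calculation gives a 25.4 kcal/mol reaction energy in electronic energy between the minima at the two ends of the path at B3LYP-D3(BJ)/def2-SVP in the gas phase.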